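Let us put the step on the board and read the bonds straight off it: `C[C:4]([C-:9](C#N)[N+:7](c1ccc([N+](=O)[O-])cc1)=[CH2:8])=[O:2]>>C[C:4]1=[C:9](C#N)[N:7](c2ccc([N+](=O)[O-])cc2)[CH2:8][O:2]1`

C8-O2 is the new bond. C4-O2 drops to a single bond, N7-C8 drops to a single bond, and C9-C4 rises to a double bond. No bond in the drawing breaks outright. Now the atoms on the left: C4 bears the methyl group and carries O2, C9 bears the cyano group, N7 bears the nitrophenyl ring, and C8 is the methylene end. O2 and C8 stand at the two ends of a chain running through C4, C9 and N7, so joining them closes a ring. The formal plus charge on N7 and the formal minus charge on C9 are both gone on the right. The product has a new five-membered ring beside its nitrophenyl ring.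

The step drawn here, read from left to right, is a ring closure of an acyl azomethine ylide to a 4-oxazoline.

So we have three questions for the board. How high is the pass between these two structures? From which point do we count that height? And how far does the answer move when we keep the geometries and change the method?

We need one convention here: unless something else is named, barriers are counted from the reactant at its lowest located minimum and given in electronic energy, in the gas phase, at ωB97M-V/def2-TZVP//B3LYP-D3(BJ)/def2-SVP. For the pass itself, the calculation finds a barrier of 4.2 kcal/mol at ωB97M-V/def2-TZVP//B3LYP-D3(BJ)/def2-SVP in the gas phase, in electronic energy, above the reactant at its lowest located minimum.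

Now the starting point. A barrier is a difference, and a difference needs a zero. This path has a minimum at its reactant end, and that minimum is a starting point of its own. From that zero, the climb comes out as a barrier of 4.2 kcal/mol at ωB97M-V/def2-TZVP//B3LYP-D3(BJ)/def2-SVP in the gas phase, in electronic energy, above the minimum at the reactant end of the path.

Next we hold the structures still and let the method vary. Here is the whole row side by side: on the geometries optimised at B3LYP-D3(BJ)/def2-SVP, the saddle point's and those of the minima on both sides, the barrier in electronic energy above the reactant at its lowest located minimum in the gas phase comes to 5.0 kcal/mol at B3LYP-D3(BJ)/def2-SVP, 6.1 kcal/mol at M06-2X/def2-TZVP, 4.0 kcal/mol at PBE0-D3(BJ)/def2-SVP, 5.0 kcal/mol at ωB97X-D/6-311+G(d,p) and 4.2 kcal/mol at ωB97M-V/def2-TZVP.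

Let us take two of those entries and set each against the level that produced the geometries. Going from B3LYP-D3(BJ)/def2-SVP to PBE0-D3(BJ)/def2-SVP//B3LYP-D3(BJ)/def2-SVP, in electronic energy in the gas phase, moves the barrier, counted from the reactant at its lowest located minimum, by 1.0 kcal/mol: the two values count as about the same. For the other entry, going from B3LYP-D3(BJ)/def2-SVP to ωB97X-D/6-311+G(d,p)//B3LYP-D3(BJ)/def2-SVP, in electronic energy in the gas phase, moves the barrier, counted from the reactant at its lowest located minimum, by 0.0 kcal/mol: the two values count as about the same.

That leaves the far side of the pass, where the ring stands closed.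

The step has a reaction energy of -12.8 kcal/mol at B3LYP-D3(BJ)/def2-SVP in the gas phase, in electronic energy, between the minima at the two ends of the path.

The step has a reaction energy of -15.0 kcal/mol at ωB97M-V/def2-TZVP//B3LYP-D3(BJ)/def2-SVP in the gas phase, in electronic energy, between the minima at the two ends of the path.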